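A: The bonds to make and break stand in `N#CC[C:3](=[CH2:2])[CH2:1][O:4][S@:5](=O)c1ccccc1>>N#CC[C:3]([CH2:2][S:5](=O)(c1ccccc1)=[O:4])=[CH2:1]`: C2-S5 forms and C1-O4 breaks. Along the way C2-C3 drops to a single bond, C3-C1 rises to a double bond, and O4-S5 gains double-bond character. As drawn, from left to right, this step is a [2,3] rearrangement of an allyl sulfinate to an allyl sulfone.

B: What ring do the reacting atoms make at the transition state?

A: In the calculation they form a ring of five atoms.

B: How high is that saddle point? And does one number serve for it, whichever kind of energy, level and medium we choose?

A: One convention to begin with: unless something else is named, an energy here is an electronic energy at ωB97M-V/def2-TZVP on geometries from B3LYP-D3(BJ)/def2-SVP in the gas phase and a barrier is counted from the reactant at its lowest located minimum. The calculation gives a barrier of 37.8 kcal/mol above the reactant at its lowest located minimum, in electronic energy at ωB97M-V/def2-TZVP//B3LYP-D3(BJ)/def2-SVP in the gas phase.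

B: And with the zero-point energy added?

A: Then we have a barrier of 36.6 kcal/mol above the reactant at its lowest located minimum, in electronic energy with zero-point energy at ωB97M-V/def2-TZVP//B3LYP-D3(BJ)/def2-SVP in the gas phase.

B: Enthalpy?

A: Next comes a barrier of 36.3 kcal/mol above the reactant at its lowest located minimum, in enthalpy at ωB97M-V/def2-TZVP//B3LYP-D3(BJ)/def2-SVP in the gas phase.

B: Free energy?

A: Here the step has a barrier of 36.9 kcal/mol above the reactant at its lowest located minimum, in free energy (harmonic, 1 atm) at ωB97M-V/def2-TZVP//B3LYP-D3(BJ)/def2-SVP in the gas phase.

B: What about the soft vibrations?

A: The treatment of low modes after Grimme places the entropy of each vibration between that of a harmonic oscillator and that of a free rotor, closer to the rotor the softer the vibration, and leaves zero-point energy and enthalpy harmonic. That treatment brings a barrier of 36.8 kcal/mol above the reactant at its lowest located minimum, in free energy (low modes after Grimme, 1 atm) at ωB97M-V/def2-TZVP//B3LYP-D3(BJ)/def2-SVP in the gas phase.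

B: And the standard state?

A: Changing it gives a barrier of 36.9 kcal/mol above the reactant at its lowest located minimum, in free energy (harmonic, 1 M) at ωB97M-V/def2-TZVP//B3LYP-D3(BJ)/def2-SVP in the gas phase. Beside it stands a barrier of 36.8 kcal/mol above the reactant at its lowest located minimum, in free energy (low modes after Grimme, 1 M) at ωB97M-V/def2-TZVP//B3LYP-D3(BJ)/def2-SVP in the gas phase.

B: What do these kinds of energy do at the level of the geometry itself?

A: At B3LYP-D3(BJ)/def2-SVP in the gas phase, electronic energy with zero-point energy in place of electronic energy lowers the barrier, counted from the reactant at its lowest located minimum, by 1.2 kcal/mol. Next, at B3LYP-D3(BJ)/def2-SVP in the gas phase, enthalpy in place of electronic energy lowers the barrier, counted from the reactant at its lowest located minimum, by 1.5 kcal/mol. Then, at B3LYP-D3(BJ)/def2-SVP in the gas phase, free energy (harmonic, 1 atm) in place of electronic energy moves the barrier, counted from the reactant at its lowest located minimum, by 0.9 kcal/mol: the two values count as about the same. With the other standard state, at B3LYP-D3(BJ)/def2-SVP in the gas phase, free energy (harmonic, 1 M) in place of electronic energy moves the barrier, counted from the reactant at its lowest located minimum, by 0.9 kcal/mol: the two values count as about the same.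

B: Keep the geometries and change the level. What comes out?

A: On the geometries optimised at B3LYP-D3(BJ)/def2-SVP, the saddle point's and those of the minima on both sides, the barrier in electronic energy above the reactant at its lowest located minimum in the gas phase comes to 37.4 kcal/mol at B3LYP-D3(BJ)/def2-SVP, 44.1 kcal/mol at M06-2X/6-311+G(d,p), 39.5 kcal/mol at M06-2X/def2-TZVP, 31.2 kcal/mol at PBE0-D3(BJ)/def2-TZVP and 37.8 kcal/mol at ωB97M-V/def2-TZVP.

B: And measured against the geometry's own level?

A: In electronic energy in the gas phase, the change from B3LYP-D3(BJ)/def2-SVP to M06-2X/6-311+G(d,p)//B3LYP-D3(BJ)/def2-SVP raises the barrier, counted from the reactant at its lowest located minimum, by 6.7 kcal/mol. Next, in electronic energy in the gas phase, the change from B3LYP-D3(BJ)/def2-SVP to M06-2X/def2-TZVP//B3LYP-D3(BJ)/def2-SVP raises the barrier, counted from the reactant at its lowest located minimum, by 2.1 kcal/mol. Then, in electronic energy in the gas phase, the change from B3LYP-D3(BJ)/def2-SVP to PBE0-D3(BJ)/def2-TZVP//B3LYP-D3(BJ)/def2-SVP lowers the barrier, counted from the reactant at its lowest located minimum, by 6.2 kcal/mol.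

B: What does a continuum around the molecule do?

A: The barrier, counted from the reactant at its lowest located minimum, falls by 4.0 kcal/mol on the way from the gas phase into a conductor-like polarizable continuum model of acetonitrile, at B3LYP-D3(BJ)/def2-SVP, in electronic energy. With the second model, the barrier, counted from the reactant at its lowest located minimum, falls by 3.7 kcal/mol on the way from the gas phase into the SMD (solvation model based on density) continuum model of acetonitrile, at B3LYP-D3(BJ)/def2-SVP, in electronic energy. For the other solvent, the barrier, counted from the reactant at its lowest located minimum, falls by 2.0 kcal/mol on the way from the gas phase into a conductor-like polarizable continuum model of toluene, at B3LYP-D3(BJ)/def2-SVP, in electronic energy. With its second model, the barrier, counted from the reactant at its lowest located minimum, falls by 1.8 kcal/mol on the way from the gas phase into the SMD (solvation model based on density) continuum model of toluene, at B3LYP-D3(BJ)/def2-SVP, in electronic energy.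

B: Where does the step lead?

A: The step shows a reaction energy of 2.9 kcal/mol between the minima at the two ends of the path, in electronic energy at B3LYP-D3(BJ)/def2-SVP in the gas phase. It also shows a reaction energy of -12.2 kcal/mol between the minima at the two ends of the path, in electronic energy at ωB97M-V/def2-TZVP//B3LYP-D3(BJ)/def2-SVP in the gas phase.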